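Student: What happens to the bonds in `C[C:1]#[N+:6][O-:3].C[C:8](C)=[CH:9]Cl>>C[C:1]1=[N:6][O:3][C@@H:9](Cl)[C:8]1(C)C`, and how high is the barrier for it?

Tutor: The ring in which the bonds change has five atoms at the saddle point: C1, N6, O3, C9 and C8. Walk round it and you can see where each atom comes from. C1, N6 and O3 are a chain in `C[C:1]#[N+:6][O-:3]`: C1 carries one methyl group and a triple bond to N6, N6 carries the formal plus charge, and O3 carries the formal minus charge. C8 and C9 are the two ends of the double bond in `C[C:8](C)=[CH:9]Cl`: C8 carries two methyl groups, and C9 carries one chlorine and one hydrogen. So the chain offers two ends, C1 and O3, and the double bond offers two carbons, C8 and C9. The drawn product `C[C:1]1=[N:6][O:3][C@@H:9](Cl)[C:8]1(C)C` tells us how they pair up. C1-C8 forms, which puts the carbon with one methyl group next to the carbon with two. O3-C9 forms, which puts the oxygen on the carbon that bears the chlorine. Now read the product atom by atom. C1 holds its methyl group, C8 and a double bond to N6. N6 is bonded to C1 and O3 and carries no formal charge. O3 links N6 to C9, and its formal charge is gone as well. C9 is a stereocentre, holding chlorine, hydrogen, O3 and C8. C8 holds two methyl groups, C1 and C9. The product has a ring of five atoms, drawn with one double bond. The chlorine and the three methyl groups stay where they were, and all these bond changes belong to the same step.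

Energies are electronic, at B3LYP-D3(BJ)/def2-SVP; the barrier is counted from the complex of the two partners; each number in a solvent rests on single points at the gas-phase geometries and is set against the gas phase; 0.5 kcal/mol or less counts as about the same. The calculation gives this step a barrier of 21.8 kcal/mol in the gas phase. In acetonitrile the conductor-like model lowers the barrier by 0.4 kcal/mol and SMD lowers it by 0.4 kcal/mol: both count as about the same as in the gas phase. In toluene the conductor-like model lowers the barrier by 0.2 kcal/mol and SMD raises it by 0.4 kcal/mol: both count as about the same as in the gas phase. In the conductor-like model the barrier comes out about the same in acetonitrile and in toluene: 0.2 kcal/mol apart. The charges are IAO charges. The labelled atoms are C1, N6 and O3 of `C[C:1]#[N+:6][O-:3]` and C8 and C9 of `C[C:8](C)=[CH:9]Cl`: C1-C8 and O3-C9 form, C1-N6 drops to a double bond, and C8-C9 drops to a single bond. Signs aside, the labelled atoms bear 0.24 e less charge at the transition state than at the reactant end of the path. Take 100 steps computed alike whose labelled atoms bear over 0.10 e less charge, signs aside, at the transition state: acetonitrile in the conductor-like model lowers the barrier in 31 of them, leaves it about the same in 36 and raises it in 33; this step is among the 36 with about the same barrier; in SMD acetonitrile leaves this step's barrier about the same.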